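`CC(C)[C:1]#[N+:7][O-:9].C[C:4](C(F)(F)F)=[O:2]`

The bonds to make are C1-O2 and O9-C4, in the reaction `CC(C)[C:1]#[N+:7][O-:9].C[C:4](C(F)(F)F)=[O:2]>>CC(C)[C:1]1=[N:7][O:9][C@:4](C)(C(F)(F)F)[O:2]1`. O2-C4 drops to a single bond. C1-N7 is drawn triple on the left and double on the right. C1 carries the isopropyl group, and C4 carries the methyl and trifluoromethyl groups. The new ring holds five atoms: C1, N7, O9, C4 and O2.

As drawn, from left to right, this step is a 1,3-dipolar cycloaddition of a nitrile oxide to a carbonyl group.

How high is the barrier of this step? And which number answers that question once the kind of energy changes, or once the count starts somewhere else?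

For all that follows, unless the sentence names something else, read every energy as electronic energy at ωB97M-V/def2-TZVP on geometries from B3LYP-D3(BJ)/def2-SVP in the gas phase and every barrier as measured from the separated molecules. In the calculation, the step has a 5.5 kcal/mol barrier at ωB97M-V/def2-TZVP//B3LYP-D3(BJ)/def2-SVP in the gas phase, in electronic energy, above the separated molecules.

What does each further term make of that number? Zero-point energy is the energy of vibration that a molecule retains in its lowest vibrational state. With that term, the step has a 6.5 kcal/mol barrier at ωB97M-V/def2-TZVP//B3LYP-D3(BJ)/def2-SVP in the gas phase, in electronic energy with zero-point energy, above the separated molecules. Enthalpy comes next, with a 5.9 kcal/mol barrier at ωB97M-V/def2-TZVP//B3LYP-D3(BJ)/def2-SVP in the gas phase, in enthalpy, above the separated molecules. Free energy brings a 20.1 kcal/mol barrier at ωB97M-V/def2-TZVP//B3LYP-D3(BJ)/def2-SVP in the gas phase, in free energy (harmonic, 1 atm), above the separated molecules. The low modes come next, with a 20.6 kcal/mol barrier at ωB97M-V/def2-TZVP//B3LYP-D3(BJ)/def2-SVP in the gas phase, in free energy (low modes after Grimme, 1 atm), above the separated molecules. The standard state is the remaining choice, and it brings an 18.2 kcal/mol barrier at ωB97M-V/def2-TZVP//B3LYP-D3(BJ)/def2-SVP in the gas phase, in free energy (harmonic, 1 M), above the separated molecules and an 18.7 kcal/mol barrier at ωB97M-V/def2-TZVP//B3LYP-D3(BJ)/def2-SVP in the gas phase, in free energy (low modes after Grimme, 1 M), above the separated molecules.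

From where is the barrier counted? Everything so far starts at the separated molecules. The other zero is the complex that the partners form, and the calculation assigns it a 13.9 kcal/mol barrier at ωB97M-V/def2-TZVP//B3LYP-D3(BJ)/def2-SVP in the gas phase, in electronic energy, above the complex of the two partners. The same zero carries a 15.7 kcal/mol barrier at ωB97M-V/def2-TZVP//B3LYP-D3(BJ)/def2-SVP in the gas phase, in free energy (harmonic, 1 atm), above the complex of the two partners.

How far apart do the two zeros lie?

Counted from the complex of the two partners the barrier in electronic energy at B3LYP-D3(BJ)/def2-SVP in the gas phase is 11.4 kcal/mol higher than counted from the separated molecules. The depth of the complex is no sharp number here: in a double-zeta basis close partners borrow each other's basis functions, and that lowers both the complex and the transition state by a few kcal/mol against the separated molecules.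

Where does the step lead, once the ring is closed?

The step has a reaction energy of -27.0 kcal/mol at B3LYP-D3(BJ)/def2-SVP in the gas phase, in electronic energy, between the minima at the two ends of the path. The step also has a reaction energy of -36.2 kcal/mol at ωB97M-V/def2-TZVP//B3LYP-D3(BJ)/def2-SVP in the gas phase, in electronic energy, between the minima at the two ends of the path.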